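Start with the drawing, `[N-:1]=[N+:7]=[O:9].CC(=O)OCC[C:2]#[CH:3]>>CC(=O)OCC[c:2]1[n:1][n:7][o:9][cH:3]1`, and look at which groups sit on or next to the reacting atoms. The step drawn here, read from left to right, is a 1,3-dipolar cycloaddition of nitrous oxide to an alkyne. What do you have on the left? Nitrous oxide is a chain of three atoms, N1, N7 and O9, with a formal negative charge on N1 and a formal positive charge on N7; the two ends, N1 and O9, carry no substituent. The other molecule has a triple bond between C2 and C3. What sits on those two carbons? C3 is the end of the alkyne and carries one hydrogen. C2 carries a chain of two methylene groups. That chain ends in the oxygen of an acetate ester, whose carbonyl carbon bears a methyl group. And on the right? You have one molecule, a five-membered ring with its atoms in the order C2, N1, N7, O9, C3 and no formal charges. Three of those atoms come from nitrous oxide and two from the alkyne. Which bonds are new? There are two: O9-C3 forms, joining the oxygen end of the chain to the carbon with the hydrogen, and N1-C2 forms, joining the nitrogen end to the carbon with the ester chain. Which bonds are gone? The triple bond between C2 and C3 is gone, and so are the two double bonds of nitrous oxide; the same atom pairs are now joined by ring bonds. Electronic energies in the gas phase are used throughout; the two levels differ in how the energy is computed, not in the structures: the geometries are those of B3LYP-D3(BJ)/def2-SVP; by reaction energy is meant the difference between the separate, relaxed molecules of the two sides. From B3LYP/def2-SVP to B3LYP-D3(BJ)/def2-SVP this step's reaction energy goes from -41.1 kcal/mol to -45.9 kcal/mol; the shift is -4.8 kcal/mol. Among the 119 steps counted for this class, shifts run from -6.0 kcal/mol to -3.9 kcal/mol in eight cases of ten, with a median of -4.3 kcal/mol; this step is among those counted and lies inside that span. Given a further step of the class, take 4.3 kcal/mol off its reaction energy at B3LYP/def2-SVP to estimate the one at B3LYP-D3(BJ)/def2-SVP, usually to within 1.7 kcal/mol, that span's farthest reach from its median; the margin is on the shift between the two levels alone, not on how accurate either level is. For this step the rule yields -41.1 kcal/mol less 4.3 kcal/mol, that is -45.4 kcal/mol; the value computed at B3LYP-D3(BJ)/def2-SVP is -45.9 kcal/mol; the difference, 0.5 kcal/mol, is inside the margin; without the median shift the two values lie 4.8 kcal/mol apart.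

How often such an estimate holds was counted on some computed cases of the class; for further cases it may hold less often.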